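How high is the barrier of this step, now that one saddle point seems to carry several different numbers?

Let us take the step as drawn, `C[S:1]C.CO[CH2:8][Br:7]>>CO[CH2:8][S+:1](C)C.[Br-:7]`. Sulfur S1 carries two methyl groups. C8 carries the bromine Br7 and a methoxy group, so an oxygen stands right next to the reacting carbon. On the right side, S1 holds three carbon groups and a positive charge, and Br7 stands alone as an anion. Reading the two sides against each other, the bond S1-C8 forms and the bond C8-Br7 breaks. As drawn, from left to right, this step is a bimolecular alkylation of a sulfide by an alkyl halide to a sulfonium salt.

Before any number, ask what the drawings alone might tell you. The forecaster reasoned that sulfur would attack C8 from the side opposite the bromine. It reasoned that the oxygen lone pair would donate toward C8 as the bromine left. The positive charge should then be shared between oxygen and carbon. The forecaster expected a barrier beneath that of a simple primary bromide. Bromide should be a good leaving group, and the soft sulfide should suit a soft carbon centre. The forecaster expected both effects to pull the barrier down further. For the other end of the path, the forecaster reasoned that turning two neutral molecules into a cation and an anion would need a polar solvent to pay off. It expected that solvent to turn the step downhill. It thought the same oxygen donation would help the sulfonium cation, and it thought the two methyl groups on sulfur would help as well.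

Now for the height itself. Unless something else is named, an energy here is an electronic energy at ωB97M-V/def2-TZVP on geometries from B3LYP-D3(BJ)/ma-def2-SVP (with p functions on hydrogen) in a conductor-like polarizable continuum model of acetonitrile, and a barrier is counted from the separated molecules; the geometries were optimised in that medium too. For this step the calculation finds a barrier in electronic energy above the separated molecules at ωB97M-V/def2-TZVP//B3LYP-D3(BJ)/ma-def2-SVP (with p functions on hydrogen) in a conductor-like polarizable continuum model of acetonitrile that comes to 6.6 kcal/mol. The blind forecast of 10.0 kcal/mol for the barrier in electronic energy above the separated molecules at ωB97M-V/def2-TZVP//B3LYP-D3(BJ)/ma-def2-SVP (with p functions on hydrogen) in a conductor-like polarizable continuum model of acetonitrile lies 3.4 kcal/mol over the calculated value.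

That figure is the bare electronic one, and the other kinds of energy are built on the same saddle point and the same molecules, one term at a time. Zero-point energy comes first, with a barrier in electronic energy with zero-point energy above the separated molecules at ωB97M-V/def2-TZVP//B3LYP-D3(BJ)/ma-def2-SVP (with p functions on hydrogen) in a conductor-like polarizable continuum model of acetonitrile that comes to 6.9 kcal/mol. Enthalpy follows with a barrier in enthalpy above the separated molecules at ωB97M-V/def2-TZVP//B3LYP-D3(BJ)/ma-def2-SVP (with p functions on hydrogen) in a conductor-like polarizable continuum model of acetonitrile that comes to 7.3 kcal/mol. The free energy of activation is the difference in Gibbs free energy between the saddle point and the starting point, the quantity that enters the rate of a step. Free energy then brings a barrier in free energy (harmonic, 1 atm) above the separated molecules at ωB97M-V/def2-TZVP//B3LYP-D3(BJ)/ma-def2-SVP (with p functions on hydrogen) in a conductor-like polarizable continuum model of acetonitrile that comes to 16.1 kcal/mol. Two choices remain inside the free energy: how the low modes are treated and which standard state applies. The treatment of the low modes enters next, with a barrier in free energy (low modes after Grimme, 1 atm) above the separated molecules at ωB97M-V/def2-TZVP//B3LYP-D3(BJ)/ma-def2-SVP (with p functions on hydrogen) in a conductor-like polarizable continuum model of acetonitrile that comes to 17.7 kcal/mol. The standard state enters last, with a barrier in free energy (low modes after Grimme, 1 M) above the separated molecules at ωB97M-V/def2-TZVP//B3LYP-D3(BJ)/ma-def2-SVP (with p functions on hydrogen) in a conductor-like polarizable continuum model of acetonitrile that comes to 15.8 kcal/mol.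

So far every figure has started from the separated molecules. Two partners can also meet in a complex, the minimum at the reactant end of the path, and that complex is a starting point of its own. Counted from there, the calculation has a barrier in electronic energy above the complex of the two partners at ωB97M-V/def2-TZVP//B3LYP-D3(BJ)/ma-def2-SVP (with p functions on hydrogen) in a conductor-like polarizable continuum model of acetonitrile that comes to 9.4 kcal/mol. Keeping the kind of energy we ended on, the same complex gives a barrier in free energy (low modes after Grimme, 1 M) above the complex of the two partners at ωB97M-V/def2-TZVP//B3LYP-D3(BJ)/ma-def2-SVP (with p functions on hydrogen) in a conductor-like polarizable continuum model of acetonitrile that comes to 9.4 kcal/mol.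

That leaves the question of where the step leads. The path shows a reaction energy in electronic energy between the minima at the two ends of the path at ωB97M-V/def2-TZVP//B3LYP-D3(BJ)/ma-def2-SVP (with p functions on hydrogen) in a conductor-like polarizable continuum model of acetonitrile that comes to -6.9 kcal/mol. The path also shows a reaction energy in electronic energy between the minima at the two ends of the path at B3LYP-D3(BJ)/ma-def2-SVP (with p functions on hydrogen) in a conductor-like polarizable continuum model of acetonitrile that comes to -6.2 kcal/mol. The step shows a reaction energy in electronic energy between the separate, relaxed molecules of the two sides at ωB97M-V/def2-TZVP//B3LYP-D3(BJ)/ma-def2-SVP (with p functions on hydrogen) in a conductor-like polarizable continuum model of acetonitrile that comes to -3.9 kcal/mol. The blind forecast of -7.0 kcal/mol for the reaction energy in electronic energy between the separate, relaxed molecules of the two sides at ωB97M-V/def2-TZVP//B3LYP-D3(BJ)/ma-def2-SVP (with p functions on hydrogen) in a conductor-like polarizable continuum model of acetonitrile lies 3.1 kcal/mol under the calculated value.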